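Start with the drawing: `[CH:1]#[N+:8][O-:2].COC(=O)[C:4](C(F)(F)F)=[O:3]>>COC(=O)[C@:4]1(C(F)(F)F)[O:2][N:8]=[CH:1][O:3]1`. C4 is a carbonyl carbon, and it carries two groups: a trifluoromethyl group and an ester group. O3 is the oxygen double-bonded to it. On the other molecule, C1 carries a single hydrogen and is triple-bonded to N8. N8 bears the formal plus charge, and the O2 attached to it bears the formal minus charge. Partner A is `[CH:1]#[N+:8][O-:2]`, which bears C1, O2 and N8, and partner B is `COC(=O)[C:4](=[O:3])C(F)(F)F`, which bears O3 and C4.

The step drawn here, read from left to right, is a 1,3-dipolar cycloaddition of a nitrile oxide to a carbonyl group.

Two bonds form, C1-O3 and O2-C4, and the product gains a five-membered ring made of C1, N8, O2, C4 and O3. O3-C4 drops to a single bond. C1-N8 is drawn triple on the left and double on the right. That much comes straight from the structures. What they leave open is what a chemist planning this reaction wants to ask: what does the top of the path look like, which partner gives electrons, what does it cost to bend each partner into shape, and how high is the climb?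

Take the top of the path. There, the reacting atoms form a ring of five atoms, in the s-cis form: the non-reacting carbonyl group on C4 has its oxygen on the same side of its bond to C4 as the double bond O3-C4. The optimised structure has lengths of 1.95 Å for C1-O3 and 2.12 Å for O2-C4 at the transition state. For comparison, the finished ring has a C1-O3 distance of 1.35 Å at the product end of the path and an O2-C4 distance of 1.42 Å.

Distances are one measure, and bond orders are another. Here, the charges are IAO charges and the bond orders are of Wiberg's kind, in the IAO basis, at B3LYP-D3(BJ)/def2-SVP. Which of the two new bonds has come further? In the calculation, C1-O3 has made 31% of its change in bond order at the transition state, and O2-C4 has made 30% of its change in bond order. C1-O3 and O2-C4 are about equally far along at the transition state. And the bonds already present in the partners? That structure shows a bond order of 2.21 for C1-N8 at the transition state, a bond order of 1.57 for O3-C4 and a bond order of 1.35 for N8-O2. The transition state is early, and the path runs in one stage.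

Which way do the electrons go? Looking at the frontier orbitals, the gap from the HOMO of partner B to the LUMO of partner A at B3LYP-D3(BJ)/def2-SVP, 8.4 eV, is larger than the gap from the HOMO of partner A to the LUMO of partner B at B3LYP-D3(BJ)/def2-SVP, 4.4 eV. Counting charge, partner A has given up 0.15 e of charge at the transition state, and partner B has taken up 0.15 e of charge at the transition state.

Now for the energies. Energies are given in electronic energy at ωB97M-V/def2-TZVP//B3LYP-D3(BJ)/def2-SVP in the gas phase, unless something else is named, and a barrier is counted from the complex of the two partners. What does the bending cost each partner? On that score, the electronic distortion energy of partner A at B3LYP-D3(BJ)/def2-SVP in the gas phase, 23.5 kcal/mol, is larger than that of partner B, 5.9 kcal/mol. Set against this cost is an electronic interaction energy of -23.1 kcal/mol between the two distorted partners at the transition state at B3LYP-D3(BJ)/def2-SVP in the gas phase.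

How high is the climb, then? It comes out as a barrier of 15.3 kcal/mol in electronic energy above the complex of the two partners at ωB97M-V/def2-TZVP//B3LYP-D3(BJ)/def2-SVP in the gas phase. And where does the step end? The closed ring lies at a reaction energy of -35.6 kcal/mol in electronic energy between the minima at the two ends of the path at ωB97M-V/def2-TZVP//B3LYP-D3(BJ)/def2-SVP in the gas phase.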